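`[CH2:5]=[N+:2]=[N-:3].CCN=[C:1]=[S:7]`

Five reacting atoms make up the ring at the transition state: C5, N2, N3, C1 and S7. They come from two molecules, and the step as drawn is `[CH2:5]=[N+:2]=[N-:3].CCN=[C:1]=[S:7]>>CC/N=[C:1]1/[N:3]=[N:2][CH2:5][S:7]1`.

Which bonds must change? Read off the drawing, the diazo carbon C5 ends up bonded to S7, and the terminal nitrogen N3 ends up bonded to C1, the central carbon of the isothiocyanate. Two bonds form, C5-S7 and N3-C1. C5-N2 drops to a single bond, and S7-C1 drops to a single bond. The ethyl group stays on its nitrogen, and that nitrogen stays doubly bonded to C1.

What kind of step is this?

As drawn, from left to right, this step is a 1,3-dipolar cycloaddition of a diazo compound to an isothiocyanate. This way round at the carbon-sulfur double bond is computed here as a rival to the others; whether partners of these two kinds take it in an experiment is not said here.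

Where do the structures come from? The saddle point and the minima on both sides were optimised at B3LYP-D3(BJ)/def2-SVP, in gas phase. Each of the other levels is a single point on those structures, with the atoms left where they are.

That leaves three questions open. What does a change of level do to the height of the saddle point? How high is that saddle point at each level? And what energy lies between the two sides of the reaction? To fix the terms, barriers are counted from the separated molecules; unless something else is named they are given in electronic energy, in the gas phase, at B3LYP-D3(BJ)/def2-SVP.

Begin with the changes of level. Three other levels stand beside the one of the optimisation, and two of them share a basis set. Take these two, one functional after the other. In electronic energy in the gas phase, the change from B3LYP-D3(BJ)/def2-SVP to B3LYP/6-31G(d)//B3LYP-D3(BJ)/def2-SVP raises the barrier, counted from the separated molecules, by 3.5 kcal/mol. On the same basis set with the next functional, in electronic energy in the gas phase, the change from B3LYP-D3(BJ)/def2-SVP to M06-2X/6-31G(d)//B3LYP-D3(BJ)/def2-SVP moves the barrier, counted from the separated molecules, by 0.2 kcal/mol, which counts as about the same. The third level has a basis set of its own, and there in electronic energy in the gas phase, the change from B3LYP-D3(BJ)/def2-SVP to ωB97M-V/def2-TZVP//B3LYP-D3(BJ)/def2-SVP raises the barrier, counted from the separated molecules, by 2.1 kcal/mol.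

How high, then, is the barrier itself at each of the four levels? Taken in that same order, keeping the structures of the saddle point and of the minima on both sides as B3LYP-D3(BJ)/def2-SVP gave them, the barrier in electronic energy above the separated molecules in the gas phase is 24.1 kcal/mol at B3LYP-D3(BJ)/def2-SVP, 27.6 kcal/mol at B3LYP/6-31G(d), 24.3 kcal/mol at M06-2X/6-31G(d) and 26.2 kcal/mol at ωB97M-V/def2-TZVP.

Now the two ends of the path, in the same order of levels. The calculation arrives at a reaction energy of -13.6 kcal/mol in electronic energy between the separate, relaxed molecules of the two sides at B3LYP-D3(BJ)/def2-SVP in the gas phase. Beside it stands a reaction energy of -13.4 kcal/mol in electronic energy between the separate, relaxed molecules of the two sides at B3LYP/6-31G(d)//B3LYP-D3(BJ)/def2-SVP in the gas phase. Next comes a reaction energy of -21.8 kcal/mol in electronic energy between the separate, relaxed molecules of the two sides at M06-2X/6-31G(d)//B3LYP-D3(BJ)/def2-SVP in the gas phase. The fourth entry is a reaction energy of -20.5 kcal/mol in electronic energy between the separate, relaxed molecules of the two sides at ωB97M-V/def2-TZVP//B3LYP-D3(BJ)/def2-SVP in the gas phase.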